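How high is the pass between the two molecules on the left of this drawing and the single molecule on the right? Let us put the step on the board: `COC/[CH:5]=[N+:3]1/CCC(=O)[N-:7]1.[CH2:4]=[O:9]>>COC[C@H:5]1[N:3]2CCC(=O)[N:7]2[CH2:4][O:9]1`.

The step drawn here, read from left to right, is a 1,3-dipolar cycloaddition of an azomethine imine to a carbonyl group.

Partner A is `COC/[CH:5]=[N+:3]1/CCC(=O)[N-:7]1`, which bears N3, C5 and N7, and partner B is `[CH2:4]=[O:9]`, which bears C4 and O9.

We begin with what the drawing tells us. In partner A, C5 carries one hydrogen and a methoxymethyl group, and it is double-bonded to N3, which bears the formal plus charge. N3 belongs to a five-membered ring and is bonded there to N7, which bears the formal minus charge. N7 is also bonded to the carbonyl carbon of that ring. In partner B, C4 carries two hydrogens and is double-bonded to O9.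

Now we read across the arrow. Two bonds form, C5-O9 and N7-C4. C5-N3 drops to a single bond, and O9-C4 drops to a single bond. The product has two five-membered rings that share one nitrogen-nitrogen bond, and the methoxymethyl group stays on C5.

So we have questions for the saddle point. What does it look like, how far has each bond come, and which partner gives electrons?

The optimised structure has a single imaginary frequency of 404i cm-1, and across the gap between the partners we measure 2.04 Å for C5-O9 and 1.89 Å for N7-C4 at the transition state. The finished ring has a C5-O9 distance of 1.42 Å at the product end of the path and an N7-C4 distance of 1.45 Å.

To follow the bonds themselves we need a scale: bond orders are Wiberg bond orders in the IAO basis and charges are IAO charges, at B3LYP-D3(BJ)/def2-SVP. On that scale, C5-O9 has covered 31% of the way to its product bond order at the transition state, and N7-C4 has covered 49% of the way to its product bond order. The two bonds drawn double on the left show a C5-N3 bond order of 1.43 and an O9-C4 bond order of 1.43.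

Where does this point lie between the two ends? The transition state is central. On average the two forming bonds stand at 40% of their change in bond order at the transition state, and the calculation adds a synchronicity of 0.78 at the transition state. Is there any intermediate to look for along the way? The path has a single stage.

Next, the electrons. Partner A has given up 0.22 e of charge at the transition state, and partner B has taken up 0.22 e of charge at the transition state. Turning to the frontier orbitals, the gap from the HOMO of partner A to the LUMO of partner B at B3LYP-D3(BJ)/def2-SVP, 4.8 eV, is smaller than the gap from the HOMO of partner B to the LUMO of partner A at B3LYP-D3(BJ)/def2-SVP, 5.8 eV.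

Back to the pass, then. What follows is free energy (harmonic, 1 atm) at ωB97M-V/def2-TZVP on geometries from B3LYP-D3(BJ)/def2-SVP in the gas phase, with each barrier counted from the separated molecules, wherever nothing else is named. The climb comes out as a 17.4 kcal/mol barrier at ωB97M-V/def2-TZVP//B3LYP-D3(BJ)/def2-SVP in the gas phase, in free energy (harmonic, 1 atm), above the separated molecules.

And where does the step end? Our two molecules finish as the bicyclic product, with a -15.6 kcal/mol reaction energy at ωB97M-V/def2-TZVP//B3LYP-D3(BJ)/def2-SVP in the gas phase, in free energy (harmonic, 1 atm), between the separate, relaxed molecules of the two sides.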